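What does it cost this aryl radical to bond to its own allyl group? Here is the step as drawn, for later me: `N1(Cc2ccc(C(C)C)[c:1]c(OC[CH:8]=[CH2:6])c2=O)CCN(CC1)C([C@]1(C)Oc2c(C)c(C)c(O)c(c2CC1)C)=O>>O1c2[c:1]([C@@H:8](C1)[CH2:6])c(C(C)C)ccc(CN1CCN(CC1)C([C@]1(CCc3c(O1)c(c(c(c3C)O)C)C)C)=O)c2=O`.

The drawing shows a five-membered ring closure by an aryl radical onto an allyl group.

Reading the left side: C1 is the ring carbon with the open valence and no hydrogen. One ring neighbour carries the isopropyl group, the other carries the allyl oxygen. That oxygen holds a methylene, the methylene is bonded to C8, and C8 is double-bonded to the terminal C6. The carbon ring has seven members and a ketone carbonyl. Next to the carbonyl sits a methylene that links the ring to the piperazine, and the amide on the piperazine carries the bicyclic phenol unit. The drawing changes nothing in that part.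

Now the bonds. C8-C1 forms, and nothing breaks as drawn. C6-C8 becomes a single bond, and on the right C6 is a methylene end with the unpaired electron.

Open questions: how close are C8 and C1 at the transition state, and how much has C6-C8 stretched there?

The computation gives a C8-C1 distance of 2.27 Å at the transition state, against C8-C1 at 1.54 Å at the end of the path. The alkene bond shows C6-C8 measuring 1.32 Å at the reactant end of the path, C6-C8 at 1.35 Å at the saddle point and C6-C8 at 1.49 Å in the path's last minimum.

Now the cost. For the energies, values are gas-phase free energy (1 atm, 298 K, low modes after Grimme), counted from the path's first minimum. A neural network potential named OrbMol v2 supplied both geometries and energies. The closure comes out with a barrier of 7.4 kcal/mol. And where does the step finish? The two sides are separated by a reaction energy of -20.5 kcal/mol between the two end minima. The path was followed from a single initial conformer. The potential was built to copy ωB97M-V in def2-TZVPD.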